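`CC(C)(C)[C@H:7]1[CH:9]=[C:6](C(F)(F)F)[O:8]1`

A: The bond that has to break is O8-C7 in `CC(C)(C)[C@H:7]1[CH:9]=[C:6](C(F)(F)F)[O:8]1>>CC(C)(C)/[CH:7]=[CH:9]/[C:6](C(F)(F)F)=[O:8]`. The drawing shows no bond forming between atoms that were apart.

B: What happens to the other ring bonds?

A: O8-C6 rises to a double bond. C9-C7 rises to a double bond. C6-C9 drops to a single bond.

B: And the groups on the ring?

A: The tert-butyl group stands on C7, which also carries a hydrogen, and the trifluoromethyl group stands on C6. Both stay on those carbons, and C6 ends as the carbonyl carbon. The drawn reactant holds a four-membered ring, and the drawn product holds none. In the product, C9-C7 is drawn trans.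

A: The step drawn here, read from left to right, is a four-electron ring opening of a 2H-oxete.

B: Then the open questions. How high is the saddle point, from which starting point is that height counted, and how far does it move when other levels are applied to the same geometries? And where does the step end?

A: What follows is electronic energy at ωB97M-V/def2-TZVP on geometries from B3LYP-D3(BJ)/def2-SVP in the gas phase, with each barrier counted from the reactant at its lowest located minimum, wherever nothing else is named. For the opening of O8-C7, the calculation finds a barrier of 25.3 kcal/mol above the reactant at its lowest located minimum, in electronic energy at ωB97M-V/def2-TZVP//B3LYP-D3(BJ)/def2-SVP in the gas phase.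

B: The path itself has a minimum at its reactant end. What is the count from that point?

A: The same saddle point then has a barrier of 25.4 kcal/mol above the minimum at the reactant end of the path, in electronic energy at ωB97M-V/def2-TZVP//B3LYP-D3(BJ)/def2-SVP in the gas phase.

B: Now the same geometries at the other levels. What does each give?

A: On the geometries optimised at B3LYP-D3(BJ)/def2-SVP, the saddle point's and those of the minima on both sides, the barrier in electronic energy above the reactant at its lowest located minimum in the gas phase comes to 22.7 kcal/mol at B3LYP-D3(BJ)/def2-SVP, 27.7 kcal/mol at M06-2X/6-311+G(d,p), 29.5 kcal/mol at M06-2X/6-31G(d), 24.5 kcal/mol at PBE0-D3(BJ)/def2-TZVP and 25.3 kcal/mol at ωB97M-V/def2-TZVP.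

B: And each shift against the geometry's own level?

A: There are three shifts to give. Going from B3LYP-D3(BJ)/def2-SVP to PBE0-D3(BJ)/def2-TZVP//B3LYP-D3(BJ)/def2-SVP, in electronic energy in the gas phase, raises the barrier, counted from the reactant at its lowest located minimum, by 1.8 kcal/mol. Then, going from B3LYP-D3(BJ)/def2-SVP to M06-2X/6-311+G(d,p)//B3LYP-D3(BJ)/def2-SVP, in electronic energy in the gas phase, raises the barrier, counted from the reactant at its lowest located minimum, by 5.0 kcal/mol. Also, going from B3LYP-D3(BJ)/def2-SVP to M06-2X/6-31G(d)//B3LYP-D3(BJ)/def2-SVP, in electronic energy in the gas phase, raises the barrier, counted from the reactant at its lowest located minimum, by 6.8 kcal/mol.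

B: Where does the step lead?

A: The opening has a -23.3 kcal/mol reaction energy between the minima at the two ends of the path, in electronic energy at ωB97M-V/def2-TZVP//B3LYP-D3(BJ)/def2-SVP in the gas phase. The step shows a -26.8 kcal/mol reaction energy between the minima at the two ends of the path, in electronic energy at B3LYP-D3(BJ)/def2-SVP in the gas phase.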